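Exam question: in which two ways can the diene `C=CC1=CCCCC1` join the carbon-sulfur double bond of `C=S`, and what sets the two paths side by side at their transition states?

Both paths start from these same two molecules and differ in one thing: which end of the diene receives the sulfur. The labelled reaction `C1CC[CH:9]=[C:5]([CH:7]=[CH2:1])C1.[CH2:2]=[S:8]>>C1CC[C@@H:9]2[C:5](=[CH:7][CH2:1][CH2:2][S:8]2)C1` numbers the atoms for both paths. In the diene, C1 is the open methylene end, double-bonded to C7; C7 is joined by a single bond to C5; and C5 is double-bonded to C9, the ring carbon that bears one hydrogen. In the partner, C2 is the methylene carbon and S8 the sulfur, linked by a double bond. The reacting ends of the diene are thus C1 and C9, and those of the partner are C2 and S8.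

On the sulfur at more substituted end path, C9-S8 forms and C1-C2 forms, which gives `[CH:7]1=[C:5]2CCCC[C@H:9]2[S:8][CH2:2][CH2:1]1`. On the sulfur at less substituted end path, C1-S8 forms and C9-C2 forms, which gives `[CH:7]1=[C:5]2CCCC[C@H:9]2[CH2:2][S:8][CH2:1]1`. Two bonds form on each path, and the pair differs. The remaining changes in the drawn structures are shared: C2-S8 drops to a single bond, C1-C7 and C5-C9 each drop to a single bond, and C5-C7 rises to a double bond. Each product holds two six-membered rings that share one bond, one ring all carbon and the other with a sulfur atom in it. The products differ in where that sulfur sits: in one it is bonded directly to the ring-fusion carbon C9, and in the other the methylene carbon C2 stands between sulfur and C9.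

Three things are open. How long are the new contacts at each transition state? What barrier does each path have? And do the atoms of the partner carry different charges at the two transition states?

Bond orders are Wiberg bond orders in the IAO basis and charges are IAO charges, at B3LYP-D3(BJ)/def2-SVP. Take the orientation that puts sulfur on C9. The optimised structure has C1-C2 at 2.28 Å and C9-S8 at 2.61 Å at the transition state of the sulfur at more substituted end path. Now turn to the orientation that puts sulfur on C1, where the optimised structure has C9-C2 at 2.29 Å and C1-S8 at 2.56 Å at the transition state of the sulfur at less substituted end path. At the transition state of the sulfur at less substituted end path, C9-C2 and C1-S8 are about equally far along. The transition state is early in both paths.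

With the geometry of the two saddle points in hand, the next question is the height of each. What follows is electronic energy at ωB97M-V/def2-TZVP on geometries from B3LYP-D3(BJ)/def2-SVP in the gas phase, with each barrier counted from the separated molecules, wherever nothing else is named. Each path has its barrier in the calculation, and the barrier in electronic energy above the separated molecules at ωB97M-V/def2-TZVP//B3LYP-D3(BJ)/def2-SVP in the gas phase on the sulfur at more substituted end path, 5.2 kcal/mol, and that on the sulfur at less substituted end path, 6.0 kcal/mol, are about the same. Set as a gap, the barrier in electronic energy above the separated molecules at ωB97M-V/def2-TZVP//B3LYP-D3(BJ)/def2-SVP in the gas phase of the sulfur at less substituted end path and that of the sulfur at more substituted end path lie 0.8 kcal/mol apart, which counts as about the same. On the choice between the two orientations, the sulfur at more substituted end path and the sulfur at less substituted end path lie too close to name a winner.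

The two products are isomers of one another, and the question at this end of the path is how much energy each reaction sets free. The reaction energy in electronic energy between the separate, relaxed molecules of the two sides at ωB97M-V/def2-TZVP//B3LYP-D3(BJ)/def2-SVP in the gas phase on the sulfur at more substituted end path, -47.6 kcal/mol, and that on the sulfur at less substituted end path, -47.3 kcal/mol, are about the same.

Back at the saddle points, what do the atoms of the partner carry? For its carbon, the charge on C2 at the transition state of the sulfur at more substituted end path, -0.37 e, and that at the transition state of the sulfur at less substituted end path, -0.38 e, are about the same. For its sulfur, the charge on S8 at the transition state of the sulfur at more substituted end path, -0.09 e, is more negative than that at the transition state of the sulfur at less substituted end path, -0.05 e. The two ends of the diene complete the comparison. The calculation places C1 with a charge of -0.25 e at the transition state of the sulfur at more substituted end path beside C9 with a charge of -0.09 e. The rival saddle point has C1 with a charge of -0.24 e at the transition state of the sulfur at less substituted end path beside C9 with a charge of -0.11 e.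

One comparison of the two barriers remains. The barrier in electronic energy above the separated molecules at B3LYP-D3(BJ)/def2-SVP in the gas phase on the sulfur at more substituted end path, -1.1 kcal/mol, and that on the sulfur at less substituted end path, -0.2 kcal/mol, are about the same.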